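`[CH2:1]=[S+:7][O-:6].FC(F)(F)[C:5]#[CH:3]`

The ring in which the bonds change holds five atoms at the saddle point, C1, S7, O6, C5 and C3, in the reaction `[CH2:1]=[S+:7][O-:6].FC(F)(F)[C:5]#[CH:3]>>FC(F)(F)[C:5]1=[CH:3][CH2:1][S:7][O:6]1`. As drawn, from left to right, this step is a 1,3-dipolar cycloaddition of a sulfine (a thiocarbonyl oxide) to an alkyne.

Read from the left, the sulfine `[CH2:1]=[S+:7][O-:6]` has its methylene end, C1, doubly bonded to S7, which carries a formal positive charge. S7 is also bonded to O6, which carries a formal negative charge. The alkyne `[CH:3]#[C:5]C(F)(F)F` has a hydrogen on C3 and the trifluoromethyl group on C5. The two ends of the sulfine meet the two ends of the triple bond: C1 binds C3, O6 binds C5, and two new bonds form, C1-C3 and O6-C5. In the product C1-S7 drops to a single bond, and C3-C5 is drawn double where the alkyne has it triple.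

The saddle point and the minima on both sides were optimised at B3LYP-D3(BJ)/def2-SVP, and every other level here is a single point on those structures. How high does this saddle point stand above the separated molecules? How far does that number differ from one level to the next, and how far does the reaction energy differ? Which of the levels is right lies outside what these calculations show.

Unless something else is named, an energy here is an electronic energy at B3LYP-D3(BJ)/def2-SVP in the gas phase, and a barrier is counted from the separated molecules. Two shifts come first, each taken at this one saddle point. One belongs to the dispersion term: at B3LYP-D3(BJ)/def2-SVP, in electronic energy, the D3(BJ) dispersion term lowers the barrier, counted from the separated molecules, by 5.5 kcal/mol. The other concerns M06-2X/6-311+G(d,p): in electronic energy in the gas phase, the change from B3LYP-D3(BJ)/def2-SVP to M06-2X/6-311+G(d,p)//B3LYP-D3(BJ)/def2-SVP raises the barrier, counted from the separated molecules, by 4.2 kcal/mol. The barriers themselves come next: keeping the structures of the saddle point and of the minima on both sides as B3LYP-D3(BJ)/def2-SVP gave them, the barrier in electronic energy above the separated molecules in the gas phase is 10.3 kcal/mol at B3LYP-D3(BJ)/def2-SVP, 15.8 kcal/mol at B3LYP/def2-SVP and 14.5 kcal/mol at M06-2X/6-311+G(d,p).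

The other end of the path is the product `FC(F)(F)C1=CCSO1`. For the step as a whole, from the two separated reactants to this ring, the calculation gives a reaction energy in electronic energy between the separate, relaxed molecules of the two sides at B3LYP-D3(BJ)/def2-SVP in the gas phase that comes to -69.7 kcal/mol. Beside it stands a reaction energy in electronic energy between the separate, relaxed molecules of the two sides at B3LYP/def2-SVP//B3LYP-D3(BJ)/def2-SVP in the gas phase that comes to -64.9 kcal/mol. The third value is a reaction energy in electronic energy between the separate, relaxed molecules of the two sides at M06-2X/6-311+G(d,p)//B3LYP-D3(BJ)/def2-SVP in the gas phase that comes to -67.7 kcal/mol. Outside that comparison, ωB97M-V/def2-TZVP, which benchmarks usually find more accurate, gives this step a barrier of 19.9 kcal/mol and a reaction energy of -56.5 kcal/mol on the same geometries.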